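A: Here are the structures: `c1cc(ccc1)Cn1cc(c2ccccc21)/[CH:6]=[CH:3]/[C:4](=O)/C=C/c1ccc(cc1)OC.C[S-:7]>>[C@@H:6](c1cn(c2c1cccc2)Cc1ccccc1)(/[CH:3]=[C:4]([O-])\C=C\c1ccc(OC)cc1)[S:7]C`. The forecaster was shown the drawings, the bonds that change, the method and what was asked, but no number. The forecaster thought that sulfur should attack C6 and that the charge should end up on the carbonyl oxygen.

B: Read left to right, the step is a conjugate addition of a thiolate to an unsaturated carbonyl compound. What do the drawn structures demand of the bonds?

A: C6-S7 forms. C3-C6 becomes a single bond, as does the bond from C4 to its oxygen, and C4-C3 rises to a double bond. In the product the oxygen on C4 bears the negative charge.

B: What would the forecaster make of the height of the barrier?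

A: The forecaster reasoned that the gas phase should make the attack of a soft anion on a neutral acceptor intrinsically easy.

B: What would work against that?

A: The forecaster argued that the indolyl group on C6 should push electron density toward the carbonyl and lower the electrophilicity of C6. The forecaster reasoned that this donor conjugation would be lost at the tetrahedral centre. The forecaster thought the methoxyphenyl arm would make the ketone a weaker acceptor.

B: Anything in favour?

A: The forecaster expected the remaining styryl arm to stabilise the developing enolate. The forecaster judged that the large molecule would disperse the charge well.

B: And the new bond at the saddle point?

A: The forecaster expected C6-S7 there to stay clearly longer than a finished single bond. The forecaster reasoned that sulfur's diffuse valence shell would keep it stretched.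

B: Now the calculation.

A: The energies and structures come from OrbMol v2, which is a neural network potential. The potential imitates ωB97M-V/def2-TZVPD. Energies and geometries both carry a correction from a small network taught on similar steps at the potential's target DFT level. Barriers count from the complex of both partners, as gas-phase electronic energy.

B: How large is the barrier?

A: The calculation puts the step at a barrier of 7.2 kcal/mol. The blind forecast of 6.0 kcal/mol for the barrier lies 1.2 kcal/mol under the calculated value. The start is one located arrangement of the partners, in one conformer, which need not be the lowest.

B: And the two minima?

A: This step carries a 4.6 kcal/mol reaction energy, between the two end minima.

B: How far have the bonds changed at the saddle point?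

A: Wiberg bond orders and charges are those of GFN2-xTB. The saddle point shows a bond order of 0.45 for C6-S7 in the transition structure, with a bond order of 1.37 for C3-C6 and a bond order of 1.27 for C4-C3.

B: Where does the charge sit on the two partners?

A: The methanethiolate has given up electron density at the transition state, and the substrate has taken up electron density at the transition state.

B: Last, the length of the new bond.

A: The optimised structures show C6-S7 measuring 1.91 Å at the product end of the path and a C6-S7 distance of 2.28 Å in the transition state. The forecast of 2.50 Å for C6-S7 is 0.22 Å longer than the calculated value. In one direction, forward or back, the barrier is near the method's error. The saddle point lies below the separated partners.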